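Two new bonds have to form when the diene `CC/[CH:9]=[CH:8]/[CH:5]=[CH2:2]` meets the dienophile `CC(=O)OC[CH:1]=[O:4]`: one from C2 and one from C9, the two ends of the diene, to the atoms C1 and O4. C1-O4 drops to a single bond, C8-C5 rises to a double bond, and C9-C8 and C5-C2 drop to single bonds.

The two ends can be paired with C1 and O4 in two ways. On the ortho paths, C9-C1 and C2-O4 are the new bonds, drawn here for the exo form: `CC/[CH:9]=[CH:8]/[CH:5]=[CH2:2].CC(=O)OC[CH:1]=[O:4]>>CC[C@H:9]1[CH:8]=[CH:5][CH2:2][O:4][C@@H:1]1COC(C)=O`. On the meta paths, C2-C1 and C9-O4 are the new bonds, again drawn for the exo form: `CC/[CH:9]=[CH:8]/[CH:5]=[CH2:2].CC(=O)OC[CH:1]=[O:4]>>CC[C@H:9]1[CH:8]=[CH:5][CH2:2][C@H:1](COC(C)=O)[O:4]1`. A six-membered ring with one oxygen in it closes in either case. In the ortho products C9, with the ethyl group, is joined to C1, with the acetoxymethyl group; in the meta products O4 stands between those two carbons.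

Each pairing comes in an exo and an endo form with the same bonds, and the endo products are `CC[C@@H]1C=CC[C@H](COC(C)=O)O1` and `CC[C@@H]1C=CCO[C@@H]1COC(C)=O`. That gives four paths by name: exo ortho, exo meta, endo meta and endo ortho. At every transition state the reacting atoms form a ring of six atoms. How far has each new bond come on each path? What barrier does each path have? And what goes along with that barrier?

By bond order is meant the Wiberg bond order in the IAO basis, at B3LYP-D3(BJ)/def2-SVP. Start with the exo ortho path, where the optimised structure has C9-C1 at 2.13 Å and C2-O4 at 1.98 Å at the transition state of the exo ortho path. There, C9-C1 stands at 44% of its change in bond order, and C2-O4 stands at 40% of its change in bond order.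

What of the exo meta path, with the other pairing of atoms? Its saddle point shows C2-C1 at 1.99 Å and C9-O4 at 2.11 Å at the transition state of the exo meta path. Here C2-C1 stands at 52% of its change in bond order, and C9-O4 stands at 32% of its change in bond order.

The endo meta path makes the same two bonds. The optimised geometry has C2-C1 at 2.01 Å and C9-O4 at 2.10 Å at the transition state of the endo meta path. On this path, C2-C1 stands at 49% of its change in bond order, and C9-O4 stands at 32% of its change in bond order.

That leaves the endo ortho path, which comes with C9-C1 at 2.06 Å and C2-O4 at 1.99 Å at the transition state of the endo ortho path. For this structure, C9-C1 stands at 47% of its change in bond order, and C2-O4 stands at 39% of its change in bond order.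

With all four structures in hand, how high is each barrier? Unless something else is named, an energy here is an electronic energy at ωB97M-V/def2-TZVP on geometries from B3LYP-D3(BJ)/def2-SVP in the gas phase and a barrier is counted from the separated molecules. In the calculation, in rising order of the barrier in electronic energy above the separated molecules at ωB97M-V/def2-TZVP//B3LYP-D3(BJ)/def2-SVP in the gas phase: the endo meta path, 20.1 kcal/mol; the exo meta path, 21.7 kcal/mol; the endo ortho path, 23.8 kcal/mol; the exo ortho path, 26.7 kcal/mol.

Set the two meta paths side by side: the endo meta path is favoured over the exo meta path, of the paths computed, and the barrier in electronic energy above the separated molecules at ωB97M-V/def2-TZVP//B3LYP-D3(BJ)/def2-SVP in the gas phase of the exo meta path lies 1.6 kcal/mol above that of the endo meta path. The ortho pairing comes next: the barrier in electronic energy above the separated molecules at ωB97M-V/def2-TZVP//B3LYP-D3(BJ)/def2-SVP in the gas phase of the endo ortho path lies 3.7 kcal/mol above that of the endo meta path. In the same terms, the barrier in electronic energy above the separated molecules at ωB97M-V/def2-TZVP//B3LYP-D3(BJ)/def2-SVP in the gas phase of the exo ortho path lies 6.6 kcal/mol above that of the endo meta path. The calculation spans a range of 6.6 kcal/mol between the lowest and the highest value of the barrier in electronic energy above the separated molecules at ωB97M-V/def2-TZVP//B3LYP-D3(BJ)/def2-SVP in the gas phase in the series.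

Where on the path do these structures stand? The transition state is central in all four paths. And which new bond has come further on the meta paths? As computed, at the transition state of the exo meta path, C2-C1 is further along than C9-O4, and at the transition state of the endo meta path, C2-C1 is further along than C9-O4.

Now the reaction energies. As computed, in rising order of the reaction energy in electronic energy between the separate, relaxed molecules of the two sides at ωB97M-V/def2-TZVP//B3LYP-D3(BJ)/def2-SVP in the gas phase: the endo meta path, -30.2 kcal/mol; the exo meta path, -29.0 kcal/mol; the exo ortho path, -26.6 kcal/mol, and the endo ortho path, -25.8 kcal/mol, about the same. Does the reaction energy go along with the barrier here?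

Among the four paths, in every pair that differs in both, the lower barrier in electronic energy above the separated molecules at ωB97M-V/def2-TZVP//B3LYP-D3(BJ)/def2-SVP in the gas phase goes with the lower reaction energy between the separate, relaxed molecules of the two sides; in one further pair the barrier differs though the reaction energy does not.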